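Two bonds have to be made in `FC(F)(F)[C:4]#[N+:6][O-:2].CN(C)C(=O)[C:9]#[N:7]>>CN(C)C(=O)[c:9]1[o:2][n:6][c:4](C(F)(F)F)[n:7]1`, C4-N7 and O2-C9, and no two bonded atoms of the reactants are parted. As drawn, from left to right, this step is a 1,3-dipolar cycloaddition of a nitrile oxide to a nitrile. The nitrile oxide `[O-:2][N+:6]#[C:4]C(F)(F)F` is an open chain of C4, N6 and O2: C4 and N6 share a triple bond, N6 bears the positive formal charge, and O2, singly bonded to N6, bears the negative one. A trifluoromethyl group is the one substituent on C4. The other reactant, `CN(C)C(=O)[C:9]#[N:7]`, is a nitrile in which C9 and the terminal N7 share a triple bond, and C9 carries the carbonyl carbon of a dimethylamide group. The product `CN(C)C(=O)[c:9]1[n:7][c:4](C(F)(F)F)[n:6][o:2]1` has no formal charges and contains a five-membered ring of O2, N6, C4, N7 and C9. The new bond C4-N7 links the carbon end of the nitrile oxide to the nitrogen of the nitrile, and the new bond O2-C9 links the oxygen end to the nitrile carbon. C4-N6 and N7-C9 are triple bonds on the reactant side and bonds of the ring on the product side. Both levels are run on one set of geometries, from B3LYP-D3(BJ)/def2-SVP; all energies are electronic energies in the gas phase; reaction energies are differences between the separate, relaxed molecules of the two sides. At B3LYP-D3(BJ)/def2-SVP this step's reaction energy is -56.5 kcal/mol; at ωB97M-V/def2-TZVP it is -61.7 kcal/mol, a shift of -5.2 kcal/mol. Over 66 counted steps of this class, the median shift is -4.7 kcal/mol and eight of ten fall between -5.3 kcal/mol and -3.6 kcal/mol; this step is among those counted and lies inside that span. As to a further step of the class, the class's rule gives that step's reaction energy at ωB97M-V/def2-TZVP as the one at B3LYP-D3(BJ)/def2-SVP less 4.7 kcal/mol, allowing 1.1 kcal/mol (how far that span reaches from its median); what the margin covers is the shift's spread among the counted steps, not the error of either level. For this step the rule yields -56.5 kcal/mol less 4.7 kcal/mol, that is -61.2 kcal/mol; the calculation at ωB97M-V/def2-TZVP has -61.7 kcal/mol; the difference, 0.5 kcal/mol, is inside the margin.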